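You have two molecules in front of you, and the whole step reads `N[C:9](N)=[N:3]O.C[CH:1]=[CH2:4]>>C[C@H:1]1[N:3](O)[C:9](N)(N)[CH2:4]1`. Which bonds have to be made? Look at the labels: C4-C9 forms, and C1-N3 forms. And which have to be broken? Nothing breaks as drawn: C1-C4 drops to a single bond, and C9-N3 drops to a single bond. C9 carries two amino groups, N3 carries a hydroxy group, C1 carries a methyl group, and C4 is the methylene end.

At the saddle point the reacting atoms form a ring of four atoms. That saddle point and the minima on both sides were optimised at B3LYP-D3(BJ)/def2-SVP, and every other level you meet today is a single point on those geometries. Two questions are open. How high is the barrier? And how far does the number differ from level to level?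

Let us fix the convention. The level is B3LYP-D3(BJ)/def2-SVP in the gas phase and the energies are given in electronic energy, unless something else is named; a barrier is counted from the separated molecules. Start with the geometry's own level, where the calculation arrives at a barrier in electronic energy above the separated molecules at B3LYP-D3(BJ)/def2-SVP in the gas phase that comes to 55.3 kcal/mol.

Now strike the dispersion term from the name of the level and keep the basis set. That single point gives a barrier in electronic energy above the separated molecules at B3LYP/def2-SVP//B3LYP-D3(BJ)/def2-SVP in the gas phase that comes to 61.8 kcal/mol. Then take another functional and another basis set. This single point brings a barrier in electronic energy above the separated molecules at ωB97M-V/def2-TZVP//B3LYP-D3(BJ)/def2-SVP in the gas phase that comes to 56.9 kcal/mol.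

How large are the shifts against the geometry's own level? Take them in the same order. At B3LYP-D3(BJ)/def2-SVP, in electronic energy, the D3(BJ) dispersion term lowers the barrier, counted from the separated molecules, by 6.4 kcal/mol. For the other single point, going from B3LYP-D3(BJ)/def2-SVP to ωB97M-V/def2-TZVP//B3LYP-D3(BJ)/def2-SVP, in electronic energy in the gas phase, raises the barrier, counted from the separated molecules, by 1.6 kcal/mol.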